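Start with what is drawn. The ketone `C[C:9](=[O:1])C(F)(F)F` carries a methyl group and a trifluoromethyl group on its carbonyl carbon C9, which is double-bonded to O1. Its partner `[BH3-:8][NH3+:3]` has B8 joined to N3, with formal charges of opposite sign on the two atoms and hydrogens on both. In this step H8-C9 forms while B8-H8 breaks. H3-O1 forms while H3-N3 breaks. C9-O1 drops to a single bond. What remains is `BN` beside the alcohol `C[C@H](O)C(F)(F)F`.

The forecaster pictured both hydrogens moving in one cyclic event. It reasoned that the trifluoromethyl group pulls electron density away from C9, so that hydride delivery would cost less than with a plain methyl ketone. The forecaster thought that O1 would still take up the proton readily. The methyl group was expected to count for nothing much. For the reaction energy the forecaster reasoned that trading the carbonyl double bond and two donor bonds for the new bonds should release energy, and that the fluorinated group should add to the release.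

Now to the energies: what follows is electronic energy at ωB97M-V/def2-TZVP on geometries from B3LYP-D3(BJ)/def2-SVP in the gas phase wherever nothing else is named, with each barrier counted from the separated molecules. For the climb to the saddle point the calculation finds a barrier of 0.7 kcal/mol in electronic energy above the separated molecules at ωB97M-V/def2-TZVP//B3LYP-D3(BJ)/def2-SVP in the gas phase. On that height, the blind forecast of 21.0 kcal/mol for the barrier in electronic energy above the separated molecules at ωB97M-V/def2-TZVP//B3LYP-D3(BJ)/def2-SVP in the gas phase was 20.3 kcal/mol too high. The blind forecast of -16.0 kcal/mol for the reaction energy in electronic energy between the separate, relaxed molecules of the two sides at ωB97M-V/def2-TZVP//B3LYP-D3(BJ)/def2-SVP in the gas phase was 12.9 kcal/mol too high.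

The same saddle point can be quoted in other kinds of energy. Adding the vibrations at rest comes next: going from electronic energy to electronic energy with zero-point energy at B3LYP-D3(BJ)/def2-SVP in the gas phase moves the barrier, counted from the separated molecules, by 0.0 kcal/mol, which counts as about the same. With the thermal terms, going from electronic energy to enthalpy at B3LYP-D3(BJ)/def2-SVP in the gas phase lowers the barrier, counted from the separated molecules, by 1.1 kcal/mol. The free energy of activation is the free energy of the transition state minus that of the starting molecules, and it is the quantity that enters a rate. Here going from electronic energy to free energy (harmonic, 1 atm) at B3LYP-D3(BJ)/def2-SVP in the gas phase raises the barrier, counted from the separated molecules, by 12.2 kcal/mol. With the low modes treated after Grimme, the computed value is a barrier of 12.9 kcal/mol in free energy (low modes after Grimme, 1 atm) above the separated molecules at ωB97M-V/def2-TZVP//B3LYP-D3(BJ)/def2-SVP in the gas phase. Changing the standard state as well leaves a barrier of 11.0 kcal/mol in free energy (low modes after Grimme, 1 M) above the separated molecules at ωB97M-V/def2-TZVP//B3LYP-D3(BJ)/def2-SVP in the gas phase.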